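Which bonds change in the step `COC(=O)c1ccc([C@@H](C)[CH:2]=[O+:6][BH3-:4])cc1>>COC(=O)c1ccc([C@@H](C)[CH2:2][O:6][BH2:4])cc1`, and what barrier does the calculation give it? The bond to be made is H4-C2 and the bond to be broken is B4-H4. As drawn, from left to right, this step is a hydride shift from boron to carbon in the Lewis adduct of a borane and a carbonyl compound. The reactant is `[BH3-:4][O+:6]=[CH:2][C@H](C)c1ccc(C(=O)OC)cc1`. Its reacting atoms form a chain: C2, O6, B4 and, on boron, H4. C2 is double-bonded to O6. O6 carries a formal positive charge and is joined by a single bond to B4, which carries a formal negative charge. The two formal charges cancel, and the reactant as a whole is neutral. B4 bears three hydrogens: H4, the one that is to leave, and two others that stay on boron in the product. C2 bears one hydrogen of its own and one carbon substituent. That carbon is a stereocentre with a hydrogen, a methyl group and a benzene ring. The ring is six-membered and carries, para to the stereocentre, a methyl ester group. No bond of the ring, the ester group or the methyl group changes. The product is `[BH2:4][O:6][CH2:2][C@H](C)c1ccc(C(=O)OC)cc1`. Its new bond is H4-C2: C2 now bears two hydrogens, and C2-O6 drops to a single bond. O6 is neutral, with single bonds to C2 and B4, and B4, neutral too, bears two hydrogens and O6. The stereocentre is drawn with the same configuration on both sides. Gas phase, electronic energies, barriers from the reactant at its lowest located minimum; the geometries come from B3LYP-D3(BJ)/def2-SVP. From B3LYP-D3(BJ)/def2-SVP to B3LYP-D3(BJ)/def2-TZVP this step's barrier goes from 16.5 kcal/mol to 15.5 kcal/mol: by -1.0 kcal/mol. Of its class 120 steps are computed alike: for them that move has a median of -0.8 kcal/mol, and eight of ten lie between -1.4 kcal/mol and -0.3 kcal/mol: this step lies inside that span. In eight of ten or more of these steps the class's median, added to the barrier at B3LYP-D3(BJ)/def2-SVP, gave the barrier at B3LYP-D3(BJ)/def2-TZVP to within 0.6 kcal/mol: on a next step of the class computed alike allow for that much. On this step itself 16.5 kcal/mol with the median added gives 15.7 kcal/mol, 0.2 kcal/mol from the 15.5 kcal/mol at B3LYP-D3(BJ)/def2-TZVP: within that allowance; with nothing added the two barriers lie 1.0 kcal/mol apart; this step is one of the 120 steps counted.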